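Start from the groups at the reacting atoms in `CCC[S:2][O:4][CH2:8][C:6]#[C:3]C(=O)OC>>CCC[S@@:2](=[O:4])[C:3](C(=O)OC)=[C:6]=[CH2:8]`. The step drawn here, read from left to right, is a [2,3]-sigmatropic rearrangement of a propargylic sulfenate to an allenyl sulfoxide.

The reactant is an open chain. A propyl group sits on the sulfur S2, and the one other neighbour of S2 is the oxygen O4. O4 links S2 to the methylene carbon C8, which carries two hydrogens. C8 is attached to C6, one end of the carbon-carbon triple bond, and C6 bears no hydrogen and no substituent. The other end of that triple bond, C3, carries a methyl ester group through the ester's carbonyl carbon. Five atoms thus follow one another along the chain: S2, O4, C8, C6 and C3. The propyl group stays on S2 and the ester stays on C3, and reactant and product are isomers, with no atom lost or gained.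

Five bonds change in this one step. C3-S2 forms, joining the two ends of that chain. C8-O4 breaks, parting the methylene carbon from its oxygen. C6-C8 rises to a double bond, C3-C6 drops from a triple to a double bond, and O4-S2 rises to a double bond. At the saddle point the reacting atoms form a ring of five atoms.

What is new in `[CH2:8]=[C:6]=[C:3](C(=O)OC)[S@:2](=[O:4])CCC` is an allene running through C3, C6 and C8, with a terminal methylene at C8. C3 now bears sulfur beside its ester, and S2 now bears a doubly bonded oxygen and is drawn as a stereocentre.

Counted from the reactant at its lowest located minimum: electronic energies, gas phase, geometries from B3LYP-D3(BJ)/def2-SVP throughout. 19.2 kcal/mol at B3LYP/def2-SVP, 16.9 kcal/mol at B3LYP-D3(BJ)/def2-SVP: this step's barrier moves by -2.3 kcal/mol between the two. Over 66 steps of the class, computed alike, that change has a median of -2.3 kcal/mol; its middle eight tenths run from -4.0 kcal/mol to -1.1 kcal/mol: this step lies inside that span. What to allow for on a next step of this class computed alike: 1.7 kcal/mol around the barrier at B3LYP/def2-SVP with the class's median added, as in eight of ten or more of these steps. For this step the sum is 16.9 kcal/mol and the barrier at B3LYP-D3(BJ)/def2-SVP 16.9 kcal/mol: 0.0 kcal/mol apart, within the allowance; taken as it is, the barrier at B3LYP/def2-SVP misses that at B3LYP-D3(BJ)/def2-SVP by 2.3 kcal/mol; this step is itself among the 66 steps counted.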